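Which bonds have to be made and broken in `C/[N:7]=[N+:3](\C)[N-:5]C1CC1.C1C[CH:9]=[CH:8]O1>>C[N:7]1[N:3](C)[N:5](C2CC2)[C@@H:8]2OCC[C@H:9]12`?

As drawn, from left to right, this step is a 1,3-dipolar cycloaddition of an azimine to an alkene.

Two bonds have to be made, N7-C9 and N5-C8, and none has to be broken as drawn. N7-N3 drops to a single bond, and C9-C8 drops to a single bond. Take the chain of three nitrogens in the azimine. N7 is the end atom that carries a methyl group and is double-bonded to N3. N3 is the middle atom, with a positive formal charge and a methyl group of its own. N5 is the other end, with a negative formal charge and a cyclopropyl group. The alkene is a five-membered ring of four carbons and one oxygen. C8 is its alkene carbon bonded to the ring oxygen, and C9 is its alkene carbon bonded to a ring methylene; each holds one hydrogen. In the product, N7, N3, N5, C8 and C9 make up a five-membered ring, which shares C8 and C9 with the oxygen ring, and the drawing has no formal charges.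

Barriers are heights above the separated molecules; barriers are told in electronic energy, at B3LYP-D3(BJ)/def2-SVP; no structure was relaxed in a solvent model: each such model acts on the gas-phase geometries as they are.

This step's barrier stands at 2.3 kcal/mol in the gas phase and at 7.6 kcal/mol in a conductor-like polarizable continuum model of acetonitrile; that makes a shift of +5.3 kcal/mol.

Across the 203 steps counted in this class, the shift of the barrier has +4.1 kcal/mol as its median and +1.7 kcal/mol to +6.3 kcal/mol as the span of eight in ten; this step belongs to those counted and lies within that span.

With a further step of the class in view, its barrier in the gas phase plus 4.1 kcal/mol stands for the one in the conductor-like model of acetonitrile, plus or minus 2.4 kcal/mol (so far does the span reach from its median); no error of a continuum model is in that margin, only the spread of the shift; more than half of the median shift is margin here (2.4 kcal/mol of 4.1 kcal/mol): the direction carries to a further step, the size much less so.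

Taking this step as the case, 2.3 kcal/mol plus 4.1 kcal/mol is 6.4 kcal/mol, while the conductor-like model of acetonitrile gives 7.6 kcal/mol, and that leaves 1.2 kcal/mol, inside the margin; had nothing been added, 5.3 kcal/mol would lie between the two.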